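The cyclopropyl member is `[N-:7]=[N+:5]=[O:4].C1CC1[CH:1]=[CH2:6]>>C1CC1[C@@H:1]1[N:7]=[N:5][O:4][CH2:6]1`, and the tert-butyl member is `[N-:7]=[N+:5]=[O:4].CC(C)(C)[CH:1]=[CH2:6]>>CC(C)(C)[C@H:1]1[N:7]=[N:5][O:4][CH2:6]1`.

One class holds both reactions shown: taken from left to right as drawn, either one is a 1,3-dipolar cycloaddition of nitrous oxide to an alkene.

In both reactions the left-hand side holds nitrous oxide, with N7 and O4 at the two ends of its chain and N5 at the centre, beside an alkene whose C1 and C6 are joined by a double bond, C6 being a methylene end. The right-hand side of both is one molecule, a ring of five atoms: C1, N7, N5, O4 and C6. That ring has two bonds that the left-hand side lacks, O4-C6 and N7-C1. No bond is gone outright: C6-C1 drops to a single bond, and O4-N5 drops to a single bond. The one changed group is the substituent on C1: a cyclopropyl group in the cyclopropyl member, a tert-butyl group in the tert-butyl member. On the left-hand side it stands on the alkene carbon C1, on the right-hand side on the ring carbon C1: on each side, on an atom whose bonds change.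

A difference of 1.0 kcal/mol or less is too close to call; above that, the lower reaction energy is the more negative or less positive one; neither the kind of energy nor the medium changes: each number is an electronic reaction energy in the gas phase; one definition serves both members: right-hand side less left-hand side, taken between the separate, relaxed molecules of the two sides; the four numbers rest on the structures optimised at B3LYP-D3(BJ)/def2-SVP.

Taken at B3LYP/def2-SVP, the reaction energy is -2.3 kcal/mol in the cyclopropyl member's case and -4.4 kcal/mol in the tert-butyl member's; the tert-butyl member's reaction energy is the lower of the two, by 2.1 kcal/mol.

At B3LYP-D3(BJ)/def2-SVP, -6.8 kcal/mol is computed as the reaction energy of the cyclopropyl member, -9.3 kcal/mol as that of the tert-butyl member: the tert-butyl member is lower in reaction energy by 2.5 kcal/mol.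

Subtracting the cyclopropyl member's reaction energy from the tert-butyl member's gives the energy of a formal exchange: the tert-butyl member's reaction forwards, the cyclopropyl member's backwards.

The cyclopropyl member's reaction energy shifts by -4.5 kcal/mol between B3LYP/def2-SVP and B3LYP-D3(BJ)/def2-SVP; the tert-butyl member's shifts by -4.9 kcal/mol: the difference goes from -2.1 kcal/mol to -2.5 kcal/mol, a change of 0.4 kcal/mol.

For this class the count runs over 245 pairs, which draw on 216 reactions: by size, reaction energies shift by 4.9 kcal/mol in the median and differences change by 0.5 kcal/mol; eight in ten differences change by no more than 0.9 kcal/mol; of 181 pairs with a lower member at B3LYP/def2-SVP, that member is still the lower at B3LYP-D3(BJ)/def2-SVP in 165, the other one in none, and the call is too close in 16; this pair was itself counted for the class.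

Given a further pair from this class, estimate the difference at B3LYP-D3(BJ)/def2-SVP by the one at B3LYP/def2-SVP; eight times out of ten the two lie within 0.9 kcal/mol; in 165 of the 181 ranked pairs the lower member stays the same; single reaction energies are shifted at least twice as much, 4.9 kcal/mol against 0.5 kcal/mol in the median; whether either level is right in itself, these counts do not say.

In this pair the difference changes by 0.4 kcal/mol, within the rule's 0.9 kcal/mol; at B3LYP/def2-SVP as at B3LYP-D3(BJ)/def2-SVP, the lower reaction energy belongs to the tert-butyl member.

How often such an estimate holds was counted on some computed cases of the class; for further cases it may hold less often.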